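The forecaster could see the two reactants, `C=[C:1](C)[NH2:8]` and `C[C:7](O)=[C:9](C)C`, and the single product, `C=[C:1](C)[C@:7](C)(O)[C:9](C)(C)[NH2:8]`. It was also told which bonds change. It had no geometry of the saddle point and no energy of any kind.

Read off the drawings, the amino nitrogen N8 sits on C1 in the first reactant, and C1 carries a methyl group and a double bond to a methylene end. In the second reactant C7 bears the hydroxyl group and a methyl group, and C9 bears two methyl groups. In the product C7-C1 forms and C9-N8 forms, C1-N8 breaks, and C7-C9 drops to a single bond. The reacting atoms C1, N8, C9 and C7 make a ring of four atoms at the transition state.

The forecaster reasoned that a ring this small would give poor overlap between the orbitals that have to meet. It expected the many substituents around the four reacting atoms to add to the cost of bringing them into one ring. The forecaster argued that trading a carbon-nitrogen bond and a pi bond for two sigma bonds should release some energy. It expected a transition state that would be central. The forecaster pictured C1-N8 as stretched beyond its normal length at that point, and it thought that C9-N8 would still be long.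

The RGD1 data set gives the saddle point and the energies: electronic energies at B3LYP-D3/TZVP in the gas phase, each side as the set optimised it, each molecule on its own. Ours, on the set's geometries, are the bond orders (Wiberg, IAO basis) and the IAO charges, at B3LYP-D3(BJ)/def2-SVP. The set assigned the saddle point to this reaction with a trained classifier, and it reports no path followed from it at a DFT level.

Geometry comes before energy here. For the new bond to nitrogen, the optimised saddle point has C9-N8 at 1.95 Å at the transition state. On that distance, the forecast of 2.05 Å for C9-N8 is 0.10 Å longer than the calculated value and counts as a hit. The old bond to nitrogen appears in the same structure, with C1-N8 at 1.52 Å. The forecast of 1.95 Å for C1-N8 is 0.43 Å longer than the calculated value. The carbon-carbon contact completes the ring, with C7-C1 at 1.79 Å.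

The bond orders say how much of each change is present in this one picture. For the carbon-carbon bond, C7-C1 stands at 67% of its change in bond order. For the two bonds to nitrogen, C9-N8 stands at 46% of its change in bond order, and C1-N8 stands at 23% of its change in bond order. The former double bond of the enol shows a bond order of 1.08 for C7-C9. Averaged, the three forming and breaking bonds have made 45% of their change in bond order on average. As to where the saddle point stands between the two sides, the blind forecast that the transition state would be central holds: the saddle point is central.

Now the energies. The computed balance of the step is a reaction energy that comes to -11.2 kcal/mol. For the way back there is a reverse barrier above the product that comes to 77.3 kcal/mol. In the forward direction the calculation finds a 66.1 kcal/mol barrier above the separate reactants. Set against this number, the blind forecast of 42.0 kcal/mol for the barrier lies 24.1 kcal/mol under the calculated value.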